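Read the groups off `N[CH:5]=[O:1].C[CH2:3]OCO>>C[CH:3](OCO)[CH:5](N)[OH:1]`: C5 carries an amino group and one hydrogen beside its double bond to O1, and C3 carries a methyl group, an ether oxygen and two hydrogens, H3 among them. The steps of one class all share one pattern of changing bonds between the same elements; in this step a carbon-carbon bond forms, a hydrogen-oxygen bond forms, a carbon-hydrogen bond breaks and a carbon-oxygen double bond becomes a single bond; the members are steps that start from two molecules, taken from a public data set and computed anew. For the class it counts which bonds change and which of them share an atom, nothing else in the molecules; no member has more than 10 non-hydrogen atoms.

What are the two molecules you are looking at? On the left stands formamide, with C5 as its carbonyl carbon and O1 as its carbonyl oxygen. Its partner is an ether: C3 is the methylene carbon of an ethyl group, and the ether oxygen on C3 leads to a further methylene carbon that bears a hydroxyl group. Where does H3 end up? On O1: C3-H3 breaks and O1-H3 forms. In the same step C5-C3 forms, joining the ethyl group's methylene carbon to the carbonyl carbon, and C5-O1 drops to a single bond. And at the saddle point? There the reacting atoms C3, H3, O1 and C5 form a ring of four atoms. What is new in the product? C5 now bears a hydroxyl group, made of O1 and the former H3, beside its amino group and its hydrogen, and C3 now bears C5 beside its methyl group, its ether oxygen and one hydrogen.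

Measured from the separated molecules, the two barriers share one level, B3LYP-D3(BJ)/def2-SVP in the gas phase, which also gave geometries and harmonic frequencies; in this class two molecules meet at the saddle point. The zero-point energy is the vibrational energy left at absolute zero; the saddle point's share less the starting point's is added to the electronic barrier. With zero-point energy the barrier of this step reads 69.9 kcal/mol, in electronic energy 71.9 kcal/mol: they differ by the correction, -2.0 kcal/mol. 86 steps of the class are counted: their median correction is -2.0 kcal/mol, and four of five run from -2.9 kcal/mol to -1.0 kcal/mol; this step's correction lies inside that range. To estimate a further step of this class, take 2.0 kcal/mol off its electronic barrier and expect to be within 1.0 kcal/mol, as for at least four in five counted steps. Applied here the rule yields 69.9 kcal/mol, the calculation 69.9 kcal/mol; that leaves 0.0 kcal/mol, which is inside the margin.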